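Start with the drawing, ethyl member first: `CCC(C)(C)[C:5]#[CH:6].C[S:7][OH:4]>>CCC(C)(C)[C:5](=[CH2:6])[S@:7](C)=[O:4]`. C6 is the terminal alkyne carbon and carries a hydrogen of its own. C5 is the inner alkyne carbon, joined to a quaternary carbon that holds two methyl groups and the ethyl group. In the partner `C[S:7][OH:4]`, S7 carries a methyl group and O4, and O4 carries H4. Two bonds form and one breaks: C6-H4 forms, C5-S7 forms, O4-H4 breaks, all in the same step.

The other alkyne is `[CH:6]#[C:5]C(C)(C)c1cccc(Cl)c1`, with the same partner. The one change: the ethyl group gives way to a 3-chlorophenyl group on that quaternary carbon. The group therefore sits on the carbon next to C5, and that carbon itself neither gains nor loses a bond.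

Open questions. What happens to the barrier? Does the bond forming at C5 look different at the transition state? And what about the hydrogen moving between O4 and C6?

What follows is electronic energy at ωB97M-V/def2-TZVP on geometries from B3LYP-D3(BJ)/def2-SVP in the gas phase wherever nothing else is named, with each barrier counted from the separated molecules. Going from the 3-chlorophenyl member to the ethyl member raises the barrier in electronic energy above the separated molecules at ωB97M-V/def2-TZVP//B3LYP-D3(BJ)/def2-SVP in the gas phase by 3.5 kcal/mol, from 9.5 kcal/mol to 13.0 kcal/mol.

Now the two saddle points. The group stands next to C5. The bond to ask about is C5-S7. C5-S7 at the transition state of the 3-chlorophenyl member, 2.37 Å, is shorter than that bond at the transition state of the ethyl member, 2.42 Å.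

Then the hydrogen. The 3-chlorophenyl structure has 1.46 Å for C6-H4 and 2.37 Å for C5-S7 and 1.15 Å for O4-H4 at the transition state of the 3-chlorophenyl member. The ethyl structure has 1.43 Å for C6-H4 and 2.42 Å for C5-S7 and 1.17 Å for O4-H4 at the transition state of the ethyl member.

Bond orders are Wiberg bond orders in the IAO basis, at B3LYP-D3(BJ)/def2-SVP. How far has each bond come in the pair? The two members are about the same in the C6-H4 distance, the O4-H4 distance, the share of its change in bond order that C6-H4 has made, the share of its change in bond order that C5-S7 has made and the share of its change in bond order that O4-H4 has made, all at the transition state. Inside each structure, O4-H4 and C6-H4 are about equally far along at the transition state of the 3-chlorophenyl member, and O4-H4 and C6-H4 are about equally far along at the transition state of the ethyl member. And the position along the path: the transition state is central in both members.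

Where does the step end? The ethyl product is drawn as `[CH2:6]=[C:5]([S@:7](C)=[O:4])C(C)(C)CC`, with S7 on C5 and the former H4 on C6. The reaction energy in electronic energy between the separate, relaxed molecules of the two sides at ωB97M-V/def2-TZVP//B3LYP-D3(BJ)/def2-SVP in the gas phase for the 3-chlorophenyl member, -30.9 kcal/mol, is lower than that for the ethyl member, -28.4 kcal/mol.

One more look at the barrier pair, from the geometry calculations. The barrier in electronic energy above the separated molecules at B3LYP-D3(BJ)/def2-SVP in the gas phase for the 3-chlorophenyl member, 3.2 kcal/mol, is lower than that for the ethyl member, 6.5 kcal/mol.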